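Student: In `N[C+:8](C(=O)[NH-:9])[OH:5]>>N[C:8](C(=O)[NH2:9])=[O:5]`, what has to happen to turn the reactant into the product, and how high is the hill?

Tutor: Begin with the bonds. O5-H5 breaks and N9-H5 forms; those are the only bonds made or lost between the two drawings. Beside them, C8-O5 is drawn single in the reactant `[NH-]C(=O)[C+](N)O` and rises to a double bond in the product `NC(=O)C(N)=O`.

Now look at what sits around the reacting atoms. C8 carries the formal positive charge, an amino group and the hydroxyl group made of O5 and H5. Its remaining neighbour is a carbonyl carbon, and that carbon holds N9, which carries the formal negative charge. So H5, O5, C8, the carbonyl carbon and N9 can close a ring, and the reacting atoms at the transition state do form a ring of five atoms. In the product both formal charges are gone.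

That leaves the things a drawing cannot tell you. How long are the two bonds to H5 at the saddle point? What share of its change has each reached? Does the charge on N9 differ between reactant and saddle point? And what does the step cost and give back?

Bond orders (Wiberg, IAO basis) and IAO charges are ours, at B3LYP-D3(BJ)/def2-SVP on the geometries of the data set of Grambow, Pattanaik and Green, as is any energy named at that level. The saddle point and the energies at B97-D3/def2-mSVP are that set's own: electronic energies in the gas phase, each side as the set optimised it. The set checked that the motion of the imaginary mode fits the bonds that change, and it reports no path followed down from the saddle point. In the set the step runs the other way round, from the side told here as the product; the barrier at the set's level is counted from the set's own energies of the saddle point and of the side told here as the reactant.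

For reference, the optimised structures have O5-H5 at 0.99 Å in the reactant and N9-H5 at 1.01 Å in the product. The saddle point shows 1.09 Å for O5-H5 and 1.75 Å for N9-H5 at the transition state. In bond orders that means a bond order of 0.61 for O5-H5 and a bond order of 0.22 for N9-H5. On how far each has come: O5-H5 stands at 24% of its change in bond order, and N9-H5 stands at 22% of its change in bond order. For the pair as a whole, on average the two forming and breaking bonds stand at 23% of their change in bond order. The third bond you asked about has a bond order of 1.36 for C8-O5. As to which side the saddle point looks like, the transition state is early.

Your question on the charge of the nitrogen has its answer in two numbers: the analysis assigns a charge of -0.53 e on N9 in the reactant and a charge of -0.63 e on N9 at the transition state.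

Now the energies. The calculation finds a 4.3 kcal/mol barrier above the reactant. Comparing the two sides yields a -52.6 kcal/mol reaction energy. For the way back there is a reverse barrier above the product that comes to 56.9 kcal/mol.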